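Take the methoxy member as drawn, `COC(=O)[C:7](S(C)(=O)=O)=[N+:8]=[N-:9].CO[C:6]#[CH:2]>>COC(=O)[C@:7]1(S(C)(=O)=O)[N:8]=[N:9][CH:2]=[C:6]1OC`. Two bonds have to be made, C7-C6 and N9-C2, and no bond has to be broken outright. Existing bonds give way in their order instead. C7-N8 drops to a single bond. C6-C2 is a triple bond on the left of the arrow and a double bond on the right. N8-N9 is drawn double on both sides. The ring that closes holds five atoms, joined in the sequence C7, N8, N9, C2, C6 and back to C7. In the product, C7 is a ring carbon with four single bonds: to N8, to C6, to the ester carbon and to sulfur. C2 keeps its hydrogen and has N9 as a new neighbour.

The diazo partner is common to all four members, `COC(=O)[C:7](S(C)(=O)=O)=[N+:8]=[N-:9]`. Its C7 carries an ester group and a methylsulfonyl group and is joined to the chain of N8 and N9. As drawn, N8 bears a positive and N9 a negative formal charge, and in the product neither atom bears one.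

What differs is the second partner, a terminal alkyne with one group on C6 and a hydrogen on C2: `CO[C:6]#[CH:2]` in the methoxy member, `Cl[C:6]#[CH:2]` in the chloro member, `C[C:6]#[CH:2]` in the methyl member and `Br[C:6]#[CH:2]` in the bromo member. The varied group stands directly on a reacting atom, the carbon that receives the new bond from C7. In the product it stands on the ring double bond, on the carbon next to C7, while C2 at the other end of that double bond is next to N9.

The members sort by the atom that joins the group to C6. That atom is oxygen in the methoxy member, carbon in the methyl member and a halogen in the chloro and bromo members, chlorine in one and bromine in the other. Other features are shared. In each member C6 ends up bonded to C7 and C2 to N9, and in each the reacting atoms form a ring of five atoms at the transition state.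

Several questions are open. How high is the barrier for each member? Which quantity changes from member to member along with it: the reaction energy, a length at the transition state, or the charge on one of the reacting carbons?

What follows is electronic energy at ωB97M-V/def2-TZVP on geometries from B3LYP-D3(BJ)/def2-SVP in the gas phase, with each barrier counted from the separated molecules, wherever nothing else is named.

Set the methoxy member beside the chloro member: the barrier in electronic energy above the separated molecules at ωB97M-V/def2-TZVP//B3LYP-D3(BJ)/def2-SVP in the gas phase for the chloro member, 23.0 kcal/mol, is higher than that for the methoxy member, 20.2 kcal/mol. The methyl and bromo members make the other pair: the barrier in electronic energy above the separated molecules at ωB97M-V/def2-TZVP//B3LYP-D3(BJ)/def2-SVP in the gas phase for the methyl member, 21.8 kcal/mol, and that for the bromo member, 22.6 kcal/mol, are about the same. Over the four members the calculation spans a range of 2.8 kcal/mol between the lowest and the highest value of the barrier in electronic energy above the separated molecules at ωB97M-V/def2-TZVP//B3LYP-D3(BJ)/def2-SVP in the gas phase in the series.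

The next quantity belongs to the far end of each path, the closed ring. How does the energy of the whole reaction differ from member to member? In rising order of the reaction energy in electronic energy between the separate, relaxed molecules of the two sides at ωB97M-V/def2-TZVP//B3LYP-D3(BJ)/def2-SVP in the gas phase: the methoxy member, -56.5 kcal/mol; the chloro member, -50.0 kcal/mol, and the bromo member, -49.6 kcal/mol, about the same; the methyl member, -48.0 kcal/mol.

Then comes the geometry of the saddle point, where both new bonds can be inspected. One of them is N9-C2, at the alkyne carbon that carries hydrogen: in rising order of the length of N9-C2 at the transition state: the methyl member, 2.10 Å; the bromo member, 2.18 Å, and the chloro member, 2.19 Å, about the same; the methoxy member, 2.23 Å. The other is C7-C6, at the alkyne carbon that carries the varied group. The optimised structures show C7-C6 at 2.24 Å at the transition state of the methoxy member and C7-C6 at 2.29 Å at the transition state of the chloro member. Beside these stand C7-C6 at 2.34 Å at the transition state of the methyl member and C7-C6 at 2.31 Å at the transition state of the bromo member.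

Lengths alone leave the progress of the reaction open, and the remaining questions need two further terms. By bond order is meant the Wiberg bond order in the IAO basis, by charge the IAO charge, at B3LYP-D3(BJ)/def2-SVP. Where on the path does the saddle point stand? The transition state is early in all four members. How evenly do the two new bonds come in the members with a halogen on C6? C7-C6 and N9-C2 are about equally far along at the transition state of the chloro member, and at the transition state of the bromo member, C7-C6 and N9-C2 are about equally far along.

Charges remain, taken one carbon at a time and read across the members. C7 has the same neighbours in all four reactant pairs: in rising order of the charge on C7 at the transition state: the methyl member, -0.30 e; the chloro member, -0.27 e, and the methoxy member, -0.27 e, and the bromo member, -0.26 e, about the same. C2 carries its hydrogen in every member: in rising order of the charge on C2 at the transition state: the methoxy member, -0.33 e; the chloro member, -0.23 e, and the methyl member, -0.23 e, and the bromo member, -0.21 e, about the same. What about C6, the carbon that holds the varied group itself? In rising order of the charge on C6 at the transition state: the bromo member, -0.19 e; the chloro member, -0.13 e; the methyl member, 0.00 e; the methoxy member, 0.13 e. Does the charge on C6 at the transition state go along with the barrier?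

Among the four members, in every pair that differs in both, the lower barrier in electronic energy above the separated molecules at ωB97M-V/def2-TZVP//B3LYP-D3(BJ)/def2-SVP in the gas phase goes with the more positive charge on C6 at the transition state.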